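`C/[N:5]=[N+:1](\C)[N-:7]C(=O)C(F)(F)F.Br[C:9]#[CH:3]>>C[N:5]1[N:1](C)[N:7](C(=O)C(F)(F)F)[C:9](Br)=[CH:3]1`

`C/[N:5]=[N+:1](\C)[N-:7]C(=O)C(F)(F)F.C[C:9]#[CH:3]>>C[N:5]1[N:1](C)[N:7](C(=O)C(F)(F)F)[C:9](C)=[CH:3]1`

As drawn, from left to right, either reaction is a 1,3-dipolar cycloaddition of an azimine to an alkyne.

The single change between the two structures lies in the alkyne: the bromo member carries a bromine atom on C9, and the methyl member carries a methyl group on that atom. The azimine is the same molecule in both reactions. It is a chain of three nitrogen atoms with N1 in the middle, bearing the formal positive charge, and N7 at one end, bearing the formal negative charge. N5, at the other end, is joined to N1 by a double bond. N5 and N1 each carry a methyl group, and N7 carries a trifluoroacetyl group. In the alkyne, C3 and C9 share the triple bond, and C3 carries a hydrogen atom. In both reactions two bonds form, N5-C3 and N7-C9, and none is drawn as breaking. N5-N1 drops to a single bond. The varied group therefore stands directly on a reacting atom, C9, which gains a bond to N7. Each product is a neutral ring of five atoms, three nitrogen and two carbon, closed through N5-C3 and N7-C9, with C3-C9 drawn as a double bond. The bromine atom or the methyl group stays on C9.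

Each structure is the one optimised at B3LYP-D3(BJ)/def2-SVP, whatever the level of its energy; electronic energy and the gas phase hold for every barrier here; a gap is called only where it is larger than 1.0 kcal/mol; the two barriers have one kind of zero: the separated molecules. At M06-2X/def2-TZVP the calculation gives 15.4 kcal/mol for the bromo member and 14.2 kcal/mol for the methyl member, a gap of 1.2 kcal/mol with the methyl member as the lower. The bromo member comes to a barrier of 13.6 kcal/mol at ωB97M-V/def2-TZVP, the methyl member to one of 12.7 kcal/mol: 0.9 kcal/mol apart, and so too close to call. From M06-2X/def2-TZVP to ωB97M-V/def2-TZVP the bromo member's barrier moves by -1.8 kcal/mol and the methyl member's by -1.5 kcal/mol; with its sign, as the methyl member's barrier less the bromo member's, the gap reads -1.2 kcal/mol and then -0.9 kcal/mol: a move of 0.3 kcal/mol. Across 570 counted pairs of 377 reactions in this class, the same change of level moves a barrier by 1.0 kcal/mol in the median and a pair's gap by 0.4 kcal/mol, sizes without sign; eight of ten gaps move by 0.8 kcal/mol or less; counted over the 402 pairs whose gap is called at M06-2X/def2-TZVP: the same order at ωB97M-V/def2-TZVP in 358, the other order in none, too close to call in 44; this pair is one of those counted. If a further pair of this class is in question, the gap at ωB97M-V/def2-TZVP is estimated as the gap at M06-2X/def2-TZVP, plus or minus 0.8 kcal/mol in eight cases of ten; against a gap's 0.4 kcal/mol, a barrier's own median move is 1.0 kcal/mol: twice as much or more; these numbers leave aside how near either level comes to the truth. Worked on this pair: a move of 0.3 kcal/mol, within the 0.8 kcal/mol that eight of ten keep; the order of the two is called at M06-2X/def2-TZVP and too close to call at ωB97M-V/def2-TZVP.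

How often such an estimate holds was counted on some computed cases of the class; for further cases it may hold less often.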